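`O=C1CC[N+:9](=[CH2:3])[N-:7]1.C1CC1[N:2]=[CH2:6]`

You have two bonds to make in this step, C3-C6 and N7-N2, and you can read both off the reaction as drawn: `O=C1CC[N+:9](=[CH2:3])[N-:7]1.C1CC1[N:2]=[CH2:6]>>O=C1CC[N:9]2[CH2:3][CH2:6][N:2](C3CC3)[N:7]12`. As drawn, from left to right, this step is a 1,3-dipolar cycloaddition of an azomethine imine to an imine. This way round is computed here as a rival to the other one; whether partners of these two kinds take it in an experiment is not said here.

Let us go through the atoms. On the left stands `[CH2:3]=[N+:9]1CCC(=O)[N-:7]1`, a five-membered ring that holds N9 and N7 side by side. N9 carries the formal positive charge and the double bond out to the methylene carbon C3. N7 carries the formal negative charge and is also joined to the carbonyl carbon of the ring. The other partner, `[CH2:6]=[N:2]C1CC1`, has a double bond between N2 and the methylene carbon C6, and N2 bears the cyclopropyl group.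

Now count what the new bonds do to the drawing. C3 ends up joined to C6 and N7 ends up joined to N2, so a new ring closes through N9, C3, C6, N2 and N7. That ring has five atoms, and it shares the N9-N7 bond with the old ring. C3-N9 drops to a single bond. C6-N2 drops to a single bond as well. The carbonyl group and the cyclopropyl group come through unchanged in the drawing, and both formal charges are gone in `O=C1CCN2CCN(C3CC3)N12`. The path computed here is the exo one.

Walk along that path with me from the reactant end. For all that comes, unless something else is named, an energy here is an electronic energy at B3LYP-D3(BJ)/def2-SVP in the gas phase, and a barrier is counted from the complex of the two partners. For the bonds, by bond order is meant the Wiberg bond order in the IAO basis.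

Watch C3-C6 and N7-N2. At 25% of the stretch of the path in which the bonds change the electronic energy at B3LYP-D3(BJ)/def2-SVP in the gas phase is 18.1 kcal/mol above the complex of the two partners, with C3-C6 at 2.09 Å (bond order 0.36), N7-N2 at 2.44 Å (0.16).

Where does the transition state lie? The transition state lies at 31% of the stretch of the path in which the bonds change. In the calculation the climb to that saddle point comes out as a 19.6 kcal/mol barrier in electronic energy above the complex of the two partners at B3LYP-D3(BJ)/def2-SVP in the gas phase. Beside it stands a 24.0 kcal/mol barrier in electronic energy above the complex of the two partners at ωB97M-V/def2-TZVP//B3LYP-D3(BJ)/def2-SVP in the gas phase.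

How far have the bonds come at that saddle point? Judged by how far the bond changes have come at the transition state, 38% on average (under 40% early, over 60% late), the transition state is early; the per cent of the stretch says where it lies on the way, which is another measure.

Do C3-C6 and N7-N2 change together or one after the other? Along the path N7-N2 lags behind C3-C6.

At what point does each new bond reach half of its change? C3-C6 reaches half of its change at 30% of the stretch of the path in which the bonds change, and N7-N2 reaches half of its change at 56% of that stretch.

Now look once more at C3-C6 and N7-N2. At 76% of the stretch of the path in which the bonds change the electronic energy at B3LYP-D3(BJ)/def2-SVP in the gas phase is 5.6 kcal/mol above the complex of the two partners, with C3-C6 at 1.55 Å (bond order 0.96), N7-N2 at 1.65 Å (0.80). The point at 76% of that stretch is not the path's end: its energy stands 12.2 kcal/mol above the minimum at the product end of the path. The calculation gives a reaction energy of -6.6 kcal/mol in electronic energy between the minima at the two ends of the path at B3LYP-D3(BJ)/def2-SVP in the gas phase.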